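Notes to self on the ketene and aldehyde lactone closure. Start with what is drawn. In the ketene `O=[C:6]=[CH:4]Cl` a chlorine and a hydrogen sit on C4, and C4 is double-bonded to C6, which also carries the ketene oxygen. In the aldehyde `[O:5]=[CH:1]c1ccc(F)cc1` the carbon C1 carries a hydrogen and a fluorophenyl group, and it is double-bonded to O5. The two groups to keep an eye on are the chlorine on C4 and the aryl group on C1.

The whole change with its labels is `O=[C:6]=[CH:4]Cl.Fc1ccc([CH:1]=[O:5])cc1>>O=[C:6]1[C@@H:4](Cl)[C@H:1](c2ccc(F)cc2)[O:5]1`. Two bonds form: C4-C1 and C6-O5. C4-C6 drops to a single bond, and C1-O5 drops to a single bond. The product lactone has a four-membered ring. Going round it: C6, C4, C1, O5. C6 keeps its own oxygen as the lactone carbonyl, and O5 becomes the ring oxygen.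

Where is the fork? Both paths make the same bonds, and they go by the names of their products: the trans lactone path ends in `O=[C:6]1[O:5][C@@H:1](c2ccc(F)cc2)[C@@H:4]1Cl`, the cis lactone path in `O=[C:6]1[O:5][C@H:1](c2ccc(F)cc2)[C@@H:4]1Cl`. As drawn, the two products differ in configuration at C1 and match at C4. The cis lactone has chlorine and aryl on the same side of the ring, the trans lactone on opposite sides.

The forecaster reasoned that chlorine and aryl would eclipse on adjacent ring carbons in the cis arrangement. The trans arrangement should avoid that eclipsing. The forecaster thought that a weak attraction between chlorine and the aryl ring might help the cis approach. It judged that the repulsion on the cis path would outweigh that attraction. The forecaster expected that the trans lactone path would have the lower barrier, and that the gap between the paths would be small.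

Barriers are counted from the separated molecules; unless something else is named they are given in electronic energy, in the gas phase, at ωB97M-V/def2-TZVP//B3LYP-D3(BJ)/def2-SVP. As to the order of the two barriers, the blind forecast that the trans lactone path would have the lower barrier holds: the barrier in electronic energy above the separated molecules at ωB97M-V/def2-TZVP//B3LYP-D3(BJ)/def2-SVP in the gas phase on the cis lactone path, 18.5 kcal/mol, is higher than that on the trans lactone path, 15.3 kcal/mol. The blind forecast of 1.8 kcal/mol for the gap by which the trans lactone path would lie below the other, both barriers taken in electronic energy above the separated molecules at ωB97M-V/def2-TZVP//B3LYP-D3(BJ)/def2-SVP in the gas phase, came out 1.4 kcal/mol too small, which counts as a hit. The trans lactone path is favoured over the cis lactone path, of the paths computed, and the barrier in electronic energy above the separated molecules at ωB97M-V/def2-TZVP//B3LYP-D3(BJ)/def2-SVP in the gas phase of the cis lactone path lies 3.2 kcal/mol above that of the trans lactone path.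

Now the two transition states. Both new bonds belong to one ring, and the useful question for each path is how far each of them has come there. By bond order is meant the Wiberg bond order in the IAO basis, at B3LYP-D3(BJ)/def2-SVP. Take C6-O5, the bond from the ketene carbon C6 to the aldehyde oxygen. C6-O5 has covered 55% of the way to its product bond order at the transition state of the trans lactone path. The other new bond is C4-C1, and C6-O5 is further along than C4-C1 at the transition state of the trans lactone path. The cis lactone path gets the same two questions. C6-O5 has covered 50% of the way to its product bond order at the transition state of the cis lactone path, and C6-O5 is further along than C4-C1 at the transition state of the cis lactone path. And where does the saddle point sit along each path? The transition state is early in both paths. Setting the two saddle points side by side, the two paths are about the same in the mean share of their change in bond order that the two forming bonds have made, the share of its change in bond order that C4-C1 has made and the synchronicity, all at the transition state.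

Then the product side, with the two lactones set against the starting molecules: the reaction energy in electronic energy between the separate, relaxed molecules of the two sides at ωB97M-V/def2-TZVP//B3LYP-D3(BJ)/def2-SVP in the gas phase on the trans lactone path, -34.1 kcal/mol, and that on the cis lactone path, -33.6 kcal/mol, are about the same. On how far the gap hangs on the method, the barrier in electronic energy above the separated molecules at B3LYP-D3(BJ)/def2-SVP in the gas phase on the trans lactone path, 8.9 kcal/mol, is lower than that on the cis lactone path, 12.3 kcal/mol.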